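The question is which way round the azide `COC(=O)C[N:2]=[N+:3]=[N-:1]` adds across the alkene `COC(=O)O[CH:6]=[CH2:4]`, and how high the barrier is on each of the two paths.

On the azide, N2 carries a methylene group that links it to a methyl ester. N3 is the central nitrogen with the formal positive charge, and N1 is the bare terminal nitrogen with the formal negative charge. On the alkene, C6 bears one hydrogen and the oxygen of a methyl carbonate group, while C4 is an unsubstituted methylene end. Each path joins N1 and N2 to the two alkene carbons, so a five-membered ring closes, and there are two ways of making the pairing.

On the substituted carbon at terminal nitrogen path, `COC(=O)C[N:2]=[N+:3]=[N-:1].COC(=O)O[CH:6]=[CH2:4]>>COC(=O)C[N:2]1[N:3]=[N:1][C@H:6](OC(=O)OC)[CH2:4]1`, the new bonds are N2-C4 and N1-C6. The carbon with the carbonate group is then bonded to the terminal nitrogen N1. On the substituted carbon at substituted nitrogen path, `COC(=O)C[N:2]=[N+:3]=[N-:1].COC(=O)O[CH:6]=[CH2:4]>>COC(=O)C[N:2]1[N:3]=[N:1][CH2:4][C@H:6]1OC(=O)OC`, the new bonds are N2-C6 and N1-C4. The carbon with the carbonate group is then bonded to N2, the nitrogen that carries the ester chain. In both products, C4-C6 and N2-N3 drop to single bonds.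

From the structures one would expect the azide to behave as an ordinary alkyl azide. The forecaster reasoned that N1 would be the electron-poor end and N2 the nucleophilic end. It reasoned that the oxygen on C6 would push electron density onto C4 and leave C6 as the site best able to accept charge. The forecaster argued that the favourable match would pair N1 with C4 and N2 with C6. The other pairing was thought to bring the two electron-poor sites together and the two electron-rich sites together. The forecaster expected that the substituted carbon at substituted nitrogen path would have the lower barrier. It also guessed a size for the gap between the two paths.

Here the level is ωB97M-V/def2-TZVP//B3LYP-D3(BJ)/def2-SVP in the gas phase, energies are told in electronic energy and a barrier is measured from the separated molecules, save where something else is named. The blind forecast that the substituted carbon at substituted nitrogen path would have the lower barrier holds: the barrier in electronic energy above the separated molecules at ωB97M-V/def2-TZVP//B3LYP-D3(BJ)/def2-SVP in the gas phase on the substituted carbon at substituted nitrogen path, 15.7 kcal/mol, is lower than that on the substituted carbon at terminal nitrogen path, 22.4 kcal/mol. As to the size of the gap, the blind forecast of 3.5 kcal/mol for the gap by which the substituted carbon at substituted nitrogen path would lie below the other, both barriers taken in electronic energy above the separated molecules at ωB97M-V/def2-TZVP//B3LYP-D3(BJ)/def2-SVP in the gas phase, came out 3.2 kcal/mol too small.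

Next come the saddle points, and on both paths the reacting atoms form a ring of five atoms there. Take the substituted carbon at terminal nitrogen path to begin with: N2-C4 at the transition state of the substituted carbon at terminal nitrogen path, 2.08 Å, is shorter than N1-C6, 2.15 Å. Turning to the substituted carbon at substituted nitrogen path, N1-C4 at the transition state of the substituted carbon at substituted nitrogen path, 2.09 Å, is shorter than N2-C6, 2.17 Å.

For the verdict on the two paths, the substituted carbon at substituted nitrogen path is favoured over the substituted carbon at terminal nitrogen path, of the paths computed, and the barrier in electronic energy above the separated molecules at ωB97M-V/def2-TZVP//B3LYP-D3(BJ)/def2-SVP in the gas phase of the substituted carbon at terminal nitrogen path lies 6.7 kcal/mol above that of the substituted carbon at substituted nitrogen path.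

What, then, can be said of the two saddle points side by side? The bond orders are of Wiberg's kind, in the IAO basis, at B3LYP-D3(BJ)/def2-SVP. How far have the forming bonds come at each of them? The mean share of their change in bond order that the two forming bonds have made at the transition state of the substituted carbon at substituted nitrogen path, 36%, and that at the transition state of the substituted carbon at terminal nitrogen path, 37%, are about the same. The transition state is early in both paths. Within the substituted carbon at terminal nitrogen path, N2-C4 and N1-C6 are about equally far along at the transition state of the substituted carbon at terminal nitrogen path. Synchronicity is the remaining measure of the saddle points, and here the synchronicity at the transition state of the substituted carbon at terminal nitrogen path, 0.96, is larger than that at the transition state of the substituted carbon at substituted nitrogen path, 0.87.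

The two products are isomers, and each has its own energy. On the product side, the reaction energy in electronic energy between the separate, relaxed molecules of the two sides at ωB97M-V/def2-TZVP//B3LYP-D3(BJ)/def2-SVP in the gas phase on the substituted carbon at substituted nitrogen path, -37.4 kcal/mol, is lower than that on the substituted carbon at terminal nitrogen path, -30.9 kcal/mol. For the same two saddle points, the barrier in electronic energy above the separated molecules at B3LYP-D3(BJ)/def2-SVP in the gas phase on the substituted carbon at terminal nitrogen path, 14.0 kcal/mol, is higher than that on the substituted carbon at substituted nitrogen path, 7.5 kcal/mol.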